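`C[Si](C)(C)[N:9]=[N+:1]=[N-:4].C[C:6]1=[CH:3]C1>>C[Si](C)(C)[N:9]1[N:1]=[N:4][C@@:6]2(C)C[C@@H:3]12`

`CC[N:9]=[N+:1]=[N-:4].C[C:6]1=[CH:3]C1>>CC[N:9]1[N:1]=[N:4][C@:6]2(C)C[C@H:3]12`

The pair shown is made of two reactions of a single class: from left to right as drawn, a 1,3-dipolar cycloaddition of an azide to an alkene each time.

Both the trimethylsilyl member and the ethyl member use the same alkene: a three-membered carbon ring with C3-C6 as its double bond, a methyl group on C6 and a hydrogen on C3. On the left-hand side of each reaction stand two separate molecules, that ring and an azide, a chain of the three nitrogens N9, N1 and N4, with a positive charge drawn on N1 and a negative one on N4. On the right-hand side stands one neutral molecule. Two bonds are new there, the same in both members: N9-C3 and N4-C6. They close a five-membered ring of N9, N1, N4, C6 and C3, which shares the C3-C6 edge with the three-membered ring. N9-N1 drops to a single bond, and C3-C6 drops to a single bond. As drawn, no bond is lost outright. The one change from member to member is the group on N9: trimethylsilyl, joined through silicon, in one, and ethyl, joined through its methylene carbon, in the other. That group sits directly on an atom whose bonds change. On the left it ends the azide chain; on the right it stands on a ring nitrogen, N9, bonded to both N1 and C3.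

The same structures, those optimised at B3LYP-D3(BJ)/def2-SVP, are used at both levels; what is compared throughout is the electronic reaction energy in the gas phase; lower means further towards the negative; at 1.0 kcal/mol or less apart, two reaction energies are too close to call; for both members the reaction energy is taken between the separate, relaxed molecules of the two sides, right-hand side less left-hand side.

The trimethylsilyl member's reaction energy at M06-2X/def2-TZVP amounts to -44.7 kcal/mol, the ethyl member's to -51.0 kcal/mol; the two differ by 6.3 kcal/mol, with the ethyl member the lower.

At ωB97M-V/def2-TZVP the trimethylsilyl member shows a reaction energy of -49.3 kcal/mol, the ethyl member one of -55.3 kcal/mol, so that the ethyl member lies 6.0 kcal/mol lower.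

On paper, the ethyl member's reaction forwards and the trimethylsilyl member's backwards add up to an exchange, whose energy is the ethyl member's reaction energy less the trimethylsilyl member's.

On going from M06-2X/def2-TZVP to ωB97M-V/def2-TZVP the reaction energy of the trimethylsilyl member shifts by -4.6 kcal/mol, the one of the ethyl member by -4.3 kcal/mol; the difference was -6.3 kcal/mol and becomes -6.0 kcal/mol: a change of 0.3 kcal/mol.

In this class, where 490 pairs of 505 reactions are counted, 0.2 kcal/mol is the median size of a difference's change, 3.4 kcal/mol that of a reaction energy's shift; in eight pairs out of ten the change is 0.4 kcal/mol or less; of 333 pairs with a lower member at M06-2X/def2-TZVP, that member is still the lower at ωB97M-V/def2-TZVP in 317, the other one in none, and the call is too close in 16; this pair was itself counted.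

If the pair is a new one of this class, estimate the difference at ωB97M-V/def2-TZVP by the one at M06-2X/def2-TZVP; eight times out of ten the two lie within 0.4 kcal/mol; in 317 of the 333 ranked pairs the lower member stays the same; one reaction energy alone shifts by 3.4 kcal/mol in the median, at least double the 0.2 kcal/mol of a difference; what is measured is the change of level, not the error of either level.

The rule, applied to this pair, misses by 0.3 kcal/mol, within the 0.4 kcal/mol allowed; the ranking is the same both times: the ethyl member lies lower at M06-2X/def2-TZVP and at ωB97M-V/def2-TZVP.

How often such an estimate holds was counted on some computed cases of the class; for further cases it may hold less often.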